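`C[Si](C)(C)[C:2](=[CH2:8])[N-:3][N+:7]#[C:4]C`

A: C4-C8 has to be made in `C[Si](C)(C)[C:2](=[CH2:8])[N-:3][N+:7]#[C:4]C>>C[Si](C)(C)[C:2]1=[N:3][N:7]=[C:4](C)[CH2:8]1`, and the drawing marks no bond as broken.

B: Then read me the two ends of that new bond.

A: C4 is the carbon that carries the methyl group and stands in a triple bond to N7. C8 is the methylene end of the vinyl group, doubly bonded to C2.

B: Now the chain between them.

A: C2 carries the trimethylsilyl group and is joined to N3, N3 to N7, and N7 to C4. N3 is drawn with a minus sign and N7 with a plus sign. So the chain runs C8, C2, N3, N7, C4.

B: The right side of the drawing carries a ring.

A: The product `CC1=NN=C([Si](C)(C)C)C1` has a five-membered ring, and neither nitrogen carries a sign there.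

B: Other bonds differ between the two sides as well.

A: C2-C8 drops to a single bond. N3-C2 rises to a double bond. C4-N7 is triple on the left and double on the right.

B: Name the step.

A: As drawn, from left to right, this step is a 1,5-electrocyclisation of an N-vinyl nitrile imine.

B: Before any energy, the terms.

A: The level is B3LYP-D3(BJ)/def2-SVP in the gas phase and the energies are given in electronic energy, unless something else is named; a barrier is counted from the minimum at the reactant end of the path. Also, by bond order is meant the Wiberg bond order in the IAO basis, by charge the IAO charge.

B: Now the path, starting with the two ends of the new bond. How far apart do C4 and C8 stand on the climb?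

A: 24% into the stretch of the path in which the bonds change, the electronic energy at B3LYP-D3(BJ)/def2-SVP in the gas phase stands at 16.5 kcal/mol above the minimum at the reactant end of the path; C4-C8 is 2.45 Å long (bond order 0.28).

B: Where does the transition state lie?

A: The transition state comes at 28% of the stretch of the path in which the bonds change. Judged by how far the bond change has come at the transition state, 26% (under 40% early, over 60% late), the transition state is early; the per cent of the stretch says where it lies on the way, which is another measure.

B: How high is the barrier?

A: The calculation gives a barrier in electronic energy above the minimum at the reactant end of the path at B3LYP-D3(BJ)/def2-SVP in the gas phase that comes to 16.7 kcal/mol. Beside it stands a barrier in electronic energy above the minimum at the reactant end of the path at ωB97M-V/def2-TZVP//B3LYP-D3(BJ)/def2-SVP in the gas phase that comes to 13.6 kcal/mol. The path has a single stage.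

B: Stay with C4-C8. At what point of the stretch does the change in that bond reach its midpoint?

A: C4-C8 is half changed at 47% of the stretch of the path in which the bonds change.

B: Keep to C4 and C8 up to the close of the stretch. How long is their bond there?

A: 98% into the stretch of the path in which the bonds change, the electronic energy at B3LYP-D3(BJ)/def2-SVP in the gas phase stands at 26.2 kcal/mol below the minimum at the reactant end of the path; C4-C8 is 1.66 Å long (bond order 0.95). At 98% of that stretch the path is not yet at its end: the energy there lies 13.6 kcal/mol above the minimum at the product end of the path. The step has a reaction energy in electronic energy between the minima at the two ends of the path at B3LYP-D3(BJ)/def2-SVP in the gas phase that comes to -39.8 kcal/mol. On the same geometries the more reliable ωB97M-V/def2-TZVP gives this step a reaction energy of -51.1 kcal/mol.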